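Start with the groups on the reacting atoms, read straight off the drawing: a methyl group, a cyclopentyl ring, a second methyl group and one hydrogen, all in `C[C:6]#[N+:7][CH-:9]/[C:3](C1CCCC1)=[N:5]/C>>C[c:6]1[n:7][cH:9][c:3](C2CCCC2)[n:5]1C`. As drawn, from left to right, this step is a ring closure of a C-imidoyl nitrile ylide to an imidazole.

The reactant is an open chain of five reacting atoms, C6, N7, C9, C3 and N5, with a pair of formal charges in the middle of it. C6 carries a methyl group and is triple-bonded to N7. N7 bears the formal positive charge and has C9 as its other neighbour. C9 bears the formal negative charge and one hydrogen, and it links N7 to C3. C3 carries the cyclopentyl ring, a saturated five-membered carbon ring attached through one of its carbons, and it is double-bonded to N5. N5 carries the second methyl group. The two ends of the chain are C6 and N5, and those are the atoms that have to meet.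

C6-N5 forms, and this new bond closes the chain into a five-membered ring. No bond breaks. With the product drawn in alternating bonds, C6-N7 drops to a double bond, C9-C3 rises to a double bond and C3-N5 drops to a single bond. Both formal charges are gone in `C[c:6]1[n:7][cH:9][c:3](C2CCCC2)[n:5]1C`. N5 now has three single bonds, to C3, to C6 and to its methyl group, and N7 carries no substituent.

On geometries from B3LYP-D3(BJ)/def2-SVP throughout: electronic energies in the gas phase, with barriers from the reactant at its lowest located minimum. -0.2 kcal/mol: by so much this step's barrier moves from B3LYP-D3(BJ)/def2-SVP, 1.2 kcal/mol, to ωB97M-V/def2-TZVP, 1.0 kcal/mol. Eight of ten of the 40 steps of its class computed alike show a move between -0.9 kcal/mol and +1.0 kcal/mol, with a median of -0.5 kcal/mol: this step lies inside that span. The class's median move, -0.5 kcal/mol, is small: what counts on a next step of this class computed alike is the allowance: the barrier at B3LYP-D3(BJ)/def2-SVP with the median added came within 1.5 kcal/mol of the barrier at ωB97M-V/def2-TZVP in eight of ten or more of these steps. On this step itself 1.2 kcal/mol with the median added gives 0.7 kcal/mol, 0.3 kcal/mol from the 1.0 kcal/mol at ωB97M-V/def2-TZVP: within that allowance; with nothing added the two barriers lie 0.2 kcal/mol apart; this step is one of the 40 steps counted.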